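Look at this step with me: `c1(cc(ccc1)[C@@H:8]1N(C)N=C(C1)c1ccc(cc1O)O)Cl.c1ccc2c(c1)C(=O)[N:5]([O:1])C2=O>>C1(C[C:8](c2cc(ccc2)Cl)N(N=1)C)c1ccc(cc1O)O.c1cc2C([N:5]([OH:1])C(c2cc1)=O)=O`. The forecaster's first thought was that C8 should be unusually well set up to lose H8. Read left to right, the step is a hydrogen atom transfer to the phthalimide N-oxyl radical. What did it have to go on? The forecaster was given the drawings, the changing bonds, the method and the questions, but no number.

Follow its reasoning now. The forecaster reasoned that C8 was benzylic to the chlorophenyl ring and sat next to the ring nitrogen bearing the methyl group. The radical left on C8 should gain from aryl delocalisation and from the nitrogen lone pair. That lone pair was thought to be partly committed to the neighbouring carbon-nitrogen double bond. The forecaster judged that the meta chlorine withdrew a little electron density. You would still expect, with the forecaster, a carbon-hydrogen bond considerably weaker than the new oxygen-hydrogen bond.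

How high should you put the barrier? The forecaster argued that an electron-poor oxyl radical meeting an electron-rich amine-like hydrogen should gain from charge transfer at the saddle point. The forecaster also reasoned that the oxyl should keep a real intrinsic barrier, because the radical was delocalised and C8 had to planarise.

And the geometry? The forecaster expected a somewhat early transition state close to symmetric, because it judged the step exothermic. It expected C8-H8 to be stretched only moderately and H8-O1 to remain slightly longer than C8-H8.

Now to the calculation: the zero is the complex of both partners, with gas-phase electronic energy. The source of both energies and geometries is the neural network potential OrbMol v2. The potential was fitted to ωB97M-V with def2-TZVPD. Electronic energies were corrected by a small network trained on similar steps at the potential's target DFT level.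

How high is the climb, then? The calculation puts the step at a barrier of 15.9 kcal/mol. The blind guess of 9.0 kcal/mol for the barrier ended up 6.9 kcal/mol too low. Next to it stands an energy of reaction of -5.5 kcal/mol between the two end minima, the products lying together as one complex. Only one starting arrangement and conformer of the partners was followed.

What do you see in the structures themselves? The nitrogen-oxygen bond of the oxyl gives N5-O1 at 1.25 Å at the start of the path, an N5-O1 distance of 1.32 Å in the transition structure and an N5-O1 distance of 1.36 Å at the end of the path. For the bond that breaks, the optimised structures show C8-H8 at 1.10 Å at the reactant end and a C8-H8 distance of 1.23 Å at the saddle. The forecast of 1.25 Å for C8-H8 lay 0.02 Å too long. The bond that forms comes out with an H8-O1 distance of 0.98 Å in the path's last minimum and an H8-O1 distance of 1.38 Å at the transition state. The forecast of 1.29 Å for H8-O1 proved 0.09 Å too short. Zero-point energy is not part of the electronic energies, while a hydrogen moves in this step. The drawing leaves out a hydrogen bond from the former H8 to a nitrogen (one bond from C8), present at the end.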